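`Cc1nnc([S@+]([O-])C[C:5](c2ccc(Br)cc2)=[O:3])s1.[IrH+:1]1<-2<-3<-4<-5(<-[c]6(C)[c]2([c-]5(C)[c]4([c]63C)C)C)<-[NH2:7]CC[N:6]1S(C)(=O)=O`

The organic partner is a ketone. Its carbonyl carbon C5 carries O3, a bromophenyl ring and a methylene group, and that methylene leads to a sulfoxide sulfur on a five-membered thiadiazole ring with a methyl group. The drawing gives this ketone no bond to Ir1; its partner is an iridium hydride complex, and the ketone leaves the step as an alcohol:

`Cc1nnc([S@+]([O-])C[C:5](c2ccc(Br)cc2)=[O:3])s1.[IrH+:1]1<-2<-3<-4<-5(<-[c]6(C)[c]2([c-]5(C)[c]4([c]63C)C)C)<-[NH2:7]CC[N:6]1S(C)(=O)=O>>Cc1nnc([S@+]([O-])C[C@H:5](c2ccc(Br)cc2)[OH:3])s1.[Ir+:1]<-1<-2<-3<-45(<-[c]6(C)[c]4([c]1([c-]2([c]36C)C)C)C)[NH:7]CC[N:6]5S(=O)(C)=O`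

A neural network potential named OrbMol v2 produced the geometries and energies. Arrows mark atoms through which ligands lend electrons to the metal, and arrows from neighbouring carbons stand for one side-on hold. The ligands on Ir1 at the start include pentamethylcyclopentadienyl and a mesylated ethylenediamine. Of the two nitrogens, N6 carries the sulfonyl group and N7 carries H7, and together with Ir1 they form a five-membered ring. H1 sits directly on Ir1 as the hydride. The charges drawn on the metal and on its ring cancel, and the complex is neutral. At the start and at the end the two drawn molecules lie together as one complex. As drawn, C5-H1 and O3-H7 form while Ir1-H1 and N7-H7 break. The step is the reduction of a carbonyl group by an iridium hydride and the amine bound beside it. The end form holds a stereocentre at C5 beside the one at sulfur, and both nitrogens stay on Ir1 throughout.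

The drawing leaves several questions open. How far has H1 travelled from Ir1 towards C5 in the transition structure, and has H7 left N7 by then? Does the carbonyl bond give way along the path, and how do the nitrogens sit on the metal? How tall is the climb, and where does the end lie against the start?

The hydrogens answer first. Ir1-H1 moves from 1.59 Å in the reactant form to 1.92 Å at the saddle point, and C5-H1 moves from 1.24 Å at the saddle to 1.10 Å in the product form. N7-H7 runs from 1.02 Å in the reactant form to 1.09 Å at the saddle, and in the product form O3-H7 measures 0.99 Å. At the transition state the hydride lies nearer to carbon than to the metal but still bridges both, and the proton is on the move. The angle Ir1-H1-C5 measures 154° in the transition state. No length is given for O3-H7 in the transition structure, where the method is less sure.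

The heavy atoms follow. In the reactant form O3-C5 is 1.22 Å, at the saddle point 1.31 Å, in the product form 1.40 Å. Ir1-N7 passes from 2.15 Å through 2.11 Å in the transition structure to 2.00 Å, and Ir1-N6 reads 2.09 Å at the saddle point, against 2.14 Å in the reactant form and 2.00 Å in the product form.

The energies complete the answer. OrbMol v2 was fitted to ωB97M-V/def2-TZVPD; a small network trained at that level on similar steps corrected its electronic energies. The electronic energies hold no zero-point energy, while a hydrogen moves in this step. Barriers are counted from the starting form, in gas-phase electronic energy. The passage from ketone to alcohol takes a climb of 12.3 kcal/mol to the saddle point. The start is one located arrangement of the partners, in one conformer, which need not be the lowest. The end lies at 0.9 kcal/mol against the start, which counts as level. This is a single step of the cycle, from a complex taken as formed.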